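`CC(=O)[N-:7][N+:6](C)=[CH2:4].C[C:9](C#N)=[CH2:3]`

An acetyl group sits on N7 and a methyl group on N6, C4 is a methylene carbon, and C9 carries a methyl group and a cyano group in the step drawn as `CC(=O)[N-:7][N+:6](C)=[CH2:4].C[C:9](C#N)=[CH2:3]>>CC(=O)[N:7]1[N:6](C)[CH2:4][CH2:3][C@:9]1(C)C#N`. The step drawn here, read from left to right, is a 1,3-dipolar cycloaddition of an azomethine imine to an alkene. In `[CH2:4]=[N+:6](C)[N-:7]C(C)=O` the atoms N7, N6 and C4 form a chain: N7 bears a formal negative charge and is bonded to the carbonyl carbon of the acetyl group, N6 bears a formal positive charge and its methyl group, and C4 is joined to N6 by a double bond and carries two hydrogens. The alkene `[CH2:3]=[C:9](C)C#N` has a C3-C9 double bond; C3 is a methylene end with two hydrogens, and C9 carries no hydrogen, its two substituents being the methyl group and the cyano group. Two bonds form in this step: C4-C3 joins the two methylene carbons, and N7-C9 joins the nitrogen bearing the acetyl group to the carbon bearing the cyano group. The C4-N6 double bond drops to a single bond, and the C3-C9 double bond drops to a single bond. The acetyl carbonyl and the cyano triple bond stand unchanged as drawn. The product `CC(=O)[N:7]1[N:6](C)[CH2:4][CH2:3][C@:9]1(C)C#N` holds a new five-membered ring with neutral nitrogens at N7 and N6: N7 keeps its acetyl group, N6 keeps its methyl group, and C9 is a stereocentre drawn with one defined configuration, bearing its methyl group and its cyano group. Barriers from the separated molecules, in electronic energy, in the gas phase, on geometries optimised at B3LYP-D3(BJ)/def2-SVP. The transition state computed for this step is the exo one; the endo one lies lower in energy. The barrier of this step: 4.7 kcal/mol at B3LYP-D3(BJ)/def2-SVP; 9.2 kcal/mol at B3LYP-D3(BJ)/def2-TZVP; the move, +4.5 kcal/mol. Its class, 95 steps computed alike, has a median of +4.2 kcal/mol for that change, with eight of ten from +3.5 kcal/mol to +5.0 kcal/mol: this step lies inside that span. What to allow for on a next step of this class computed alike: 0.8 kcal/mol around the barrier at B3LYP-D3(BJ)/def2-SVP with the class's median added, as in eight of ten or more of these steps. For this step the sum is 8.9 kcal/mol and the barrier at B3LYP-D3(BJ)/def2-TZVP 9.2 kcal/mol: 0.3 kcal/mol apart, within the allowance; without the median added the miss is 4.5 kcal/mol; this step is one of the 95 steps counted.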